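A: Take the reaction as drawn, `Fc1ccc([C:9](=[CH2:7])/[CH:1]=[CH:3]\[CH3:5])cc1>>Fc1ccc(/[C:9]([CH3:7])=[CH:1]/[CH:3]=[CH2:5])cc1`, and start with the groups. C9 bears a para-fluorophenyl ring and a terminal methylene, C7.

B: And on the third bond of C9?

A: C9 is joined to C1, C1 is double-bonded to C3, and C3 bears a methyl group, C5. H5 is one of the three hydrogens of that methyl group. Across the C3-C1 double bond, C5 and C9 are drawn cis.

B: So the left-hand structure is a chain of five carbons, C7, C9, C1, C3, C5, with two double bonds joined by the C1-C9 single bond. The ring hangs on its second carbon. What has changed on the right-hand side?

A: The former H5 now stands on C7, so C7 is a methyl group on C9. C5 is a terminal methylene on C3, and C3 and C5 form a vinyl group on C1. The C1-C9 double bond is drawn with C7 and C3 cis, and with the ring trans to C3.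

B: Then one hydrogen has passed from one end of the chain to the other. What happens to the bonds in the chain?

A: One bond to hydrogen breaks and one forms. The carbon skeleton is the same on both sides. The two double bonds have each moved along the chain by one position.

B: And the ring?

A: None of its atoms bears a label, and the fluorine stands para to C9 on both sides.

B: How high is the barrier to this shift?

A: No structure was relaxed in a solvent: each number there rests on single points at the gas-phase geometries and is set against the gas phase; energies are electronic, at B3LYP-D3(BJ)/def2-SVP, the barrier counted from the minimum at the reactant end of the path; 0.5 kcal/mol or less counts as about the same.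

B: The calculation gives this hydrogen shift a barrier of 32.2 kcal/mol in the gas phase.

A: The conductor-like model lowers the barrier by 0.3 kcal/mol in acetonitrile and lowers it by 0.1 kcal/mol in toluene: both count as about the same as in the gas phase.

B: SMD lowers the barrier by 0.4 kcal/mol in acetonitrile and lowers it by 0.2 kcal/mol in toluene: both count as about the same as in the gas phase.

A: The conductor-like model and SMD lie within 0.5 kcal/mol of each other in the barrier, for each solvent.

B: Charges are IAO charges.

A: The named atoms are the five chain carbons C1, C3, C5, C7 and C9 and the migrating hydrogen H5, and at them the H5-C7 bond forms, the H5-C5 bond breaks, C5-C3 and C1-C9 rise to double bonds, and C3-C1 and C9-C7 drop to single bonds.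

B: The named atoms bear about as much charge, whatever its sign, at the transition state as at the reactant end of the path.

A: Take 100 steps computed alike whose named atoms bear about as much charge, signs aside, at the transition state: acetonitrile in the conductor-like model lowers the barrier in 51 of them, leaves it about the same in 33 and raises it in 16; this step is among the 33 with about the same barrier; in SMD acetonitrile leaves this step's barrier about the same.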